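`COC(=O)c1ccc([C:4]2=[CH:6][O:5][C:3]2(C)C)cc1>>COC(=O)c1ccc([C:4]([CH:6]=[O:5])=[C:3](C)C)cc1`

`CO[C:4]1=[CH:6][O:5][C:3]1(C)C>>CO[C:4]([CH:6]=[O:5])=[C:3](C)C`

Read from left to right, both reactions drawn here are of one class: each is a four-electron ring opening of a 2H-oxete.

The reacting core is the same in the 4-(methoxycarbonyl)phenyl member and the methoxy member. Each reactant contains a four-membered ring of three carbon atoms and one oxygen atom, with one carbon-carbon double bond in the ring. In the labelled drawings, C4 is double-bonded to C6, C6 is bonded to O5, O5 to C3, and C3 back to C4; C6 carries a hydrogen, and C3 carries two methyl groups. In both reactions O5-C3 breaks, and the ring opens with it. No bond forms between atoms that were apart in the reactant. In the same step, as drawn, O5-C6 rises to a double bond, C4-C3 rises to a double bond, and C6-C4 drops to a single bond.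

The one group that is changed sits on C4. In the 4-(methoxycarbonyl)phenyl member it is a benzene ring joined to C4 through one ring carbon, with a methyl ester at the para position; in the methoxy member it is a methoxy group joined to C4 through its oxygen. C4 is neither end of the breaking bond: it stands next to C3, the carbon that gives up O5. Each product is an open-chain aldehyde, with C6 and O5 as its carbonyl group on C4, and with C4 double-bonded to C3, which bears both methyl groups. The changed group remains on C4.

The energies at both levels rest on the geometries optimised at B3LYP-D3(BJ)/def2-SVP; both members' barriers are counted from the reactant at its lowest located minimum; electronic energy and the gas phase apply to every barrier here; no lower barrier is named where the two lie within 1.0 kcal/mol.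

The 4-(methoxycarbonyl)phenyl member comes to a barrier of 30.2 kcal/mol at M06-2X/def2-TZVP, the methoxy member to one of 34.2 kcal/mol: the two lie 4.0 kcal/mol apart, and the 4-(methoxycarbonyl)phenyl member has the lower barrier.

The 4-(methoxycarbonyl)phenyl member's barrier stands at 27.8 kcal/mol and the methoxy member's at 31.7 kcal/mol at ωB97M-V/def2-TZVP; the gap is 3.9 kcal/mol, and the lower barrier is the 4-(methoxycarbonyl)phenyl member's.

With the change of level the 4-(methoxycarbonyl)phenyl member's barrier moves by -2.4 kcal/mol and the methoxy member's by -2.5 kcal/mol: the gap (the methoxy member's barrier less the 4-(methoxycarbonyl)phenyl member's) goes from +4.0 kcal/mol to +3.9 kcal/mol and so moves by 0.1 kcal/mol.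

Taking the counted pairs of the class together, 368 pairs of 264 reactions, a single barrier moves by a median of 2.6 kcal/mol, the gap of a pair by a median of 0.2 kcal/mol, signs left aside; eight of ten gaps stay within 0.4 kcal/mol; 296 of the pairs have a gap that is called at M06-2X/def2-TZVP: at ωB97M-V/def2-TZVP the order is kept in 288 of these, turned round in none and too close to call in 8; this pair is among those counted.

Should a further pair of this class come up, take the gap at M06-2X/def2-TZVP as the estimate of the gap at ωB97M-V/def2-TZVP, usually to within 0.4 kcal/mol; against a gap's 0.2 kcal/mol, a barrier's own median move is 2.6 kcal/mol: twice as much or more; the 0.4 kcal/mol comes from the spread of the gaps' moves and says nothing of the error of either level.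

Worked on this pair: a move of 0.1 kcal/mol, within the allowance of 0.4 kcal/mol; and the order stands: the lower barrier is the 4-(methoxycarbonyl)phenyl member's at M06-2X/def2-TZVP and at ωB97M-V/def2-TZVP.

How often such an estimate holds was counted on some computed cases of the class; for further cases it may hold less often.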